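Notes to self, cyanate to isocyanate. The bonds to make and break in `c1ccc([C@@H:1]([CH:9]=[CH2:6])[O:7][C:5]#[N:3])nc1>>c1ccc(/[CH:1]=[CH:9]\[CH2:6][N:3]=[C:5]=[O:7])nc1`: N3-C6 forms, O7-C1 breaks. The other four bonds on my list stay bonds and change order: C5-O7 rises to a double bond, C1-C9 rises to a double bond, C9-C6 drops to a single bond, N3-C5 drops to a double bond.

Reading the reactant `[CH2:6]=[CH:9][C@@H:1]([O:7][C:5]#[N:3])c1ccccn1` atom by atom: C1 carries a hydrogen, O7, C9 and a six-membered ring holding one ring nitrogen, attached through the ring carbon next to that nitrogen. C9 is the inner carbon of a vinyl group and C6 is its methylene end. O7 links C1 to C5, and C5 is triple-bonded to N3, so the cyanate group hangs on C1 through oxygen.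

In the product `[O:7]=[C:5]=[N:3][CH2:6]/[CH:9]=[CH:1]\c1ccccn1` the same three carbons read the other way round: C1 and C9 are the alkene pair, with the nitrogen ring on C1, and C6 is a methylene carbon holding N3. N3 is double-bonded to C5 and C5 is double-bonded to O7, an isocyanate group hanging on C6 through nitrogen. The alkene is drawn Z: the nitrogen ring and C6 stand on the same side of C1-C9. C1 is a stereocentre in the reactant as drawn, and no stereocentre is left in the product. No hydrogen changes its carbon, and the nitrogen ring is drawn the same on both sides.

Net: the group moves from one end of the three-carbon unit to the other, oxygen off at C1 and nitrogen on at C6. At the transition state the reacting atoms form a ring of six atoms: N3, C5, O7, C1, C9 and C6. What the step asks for now is the height of that saddle point.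

Energies are electronic, at B3LYP-D3(BJ)/def2-SVP; the barrier is counted from the minimum at the reactant end of the path; each number in a solvent rests on single points at the gas-phase geometries and is set against the gas phase; 0.5 kcal/mol or less counts as about the same. For this rearrangement the calculation finds a barrier of 9.8 kcal/mol in the gas phase. Acetonitrile leaves the barrier unchanged to the tenth of a kcal/mol in the conductor-like model and lowers it by 0.6 kcal/mol in SMD: the first counts as about the same as in the gas phase. Toluene leaves the barrier unchanged to the tenth of a kcal/mol in the conductor-like model and lowers it by 0.8 kcal/mol in SMD: the first counts as about the same as in the gas phase. Between the two solvents in the conductor-like model the barrier differs by 0.0 kcal/mol, which counts as about the same. The charges are IAO charges. The labelled atoms are N3, C5 and O7 of the cyanate group and C1, C9 and C6 of the three-carbon unit, and the bonds changing at them are N3-C6, O7-C1, C5-O7, C1-C9, N3-C5 and C9-C6. The labelled atoms bear about as much charge, whatever its sign, at the transition state as at the reactant end of the path. Of every 100 steps computed alike whose labelled atoms bear about as much charge, signs aside, at the transition state, acetonitrile in the conductor-like model lowers the barrier in 55, leaves it about the same in 33 and raises it in 12: this step is one of the 33 with about the same barrier; in SMD acetonitrile lowers this step's barrier.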